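Fluorine sits on one end of the carbon chain and a phenyl group on the carbon next to that end in `F/[CH:9]=[C:11](c1ccccc1)/[CH:3]=[CH:2]\[CH:4]=[CH:7]/[CH3:8]>>F[CH2:9]/[C:11](c1ccccc1)=[CH:3]\[CH:2]=[CH:4]/[CH:7]=[CH2:8]`. As drawn, from left to right, this step is a [1,7]-sigmatropic hydrogen shift. The reactant is an open-chain conjugated triene whose seven chain carbons run C9, C11, C3, C2, C4, C7, C8. C9 bears the fluorine and one hydrogen of its own, and it is double-bonded to C11. C11 bears the phenyl group and is joined to C3. C3, C2, C4 and C7 each bear one hydrogen. The other end of the chain, C8, is a methyl group, and H8 is one of its three hydrogens. The three double bonds of the reactant are C9-C11, C3-C2 and C4-C7. Across C3-C2 the atoms C11 and C4 are drawn cis, and across C4-C7 the atoms C2 and C8 are drawn cis. Across C9-C11 the fluorine is drawn trans to C3. One bond breaks, H8-C8, and one forms, H8-C9, so H8 passes from one end of the chain to the other. The other six bonds change order. C8-C7 rises to a double bond, C4-C2 rises to a double bond, and C3-C11 rises to a double bond. C7-C4 drops to a single bond, C2-C3 drops to a single bond, and C11-C9 drops to a single bond. The product ends in a methylene group at C8 and a fluoromethyl group at C9, which now bears two hydrogens, the former H8 among them, beside the fluorine. On geometries from B3LYP-D3(BJ)/def2-SVP throughout: electronic energies in the gas phase, with barriers from the reactant at its lowest located minimum. Between B3LYP-D3(BJ)/def2-SVP and ωB97M-V/def2-TZVP this step's barrier moves by +6.5 kcal/mol: from 22.9 kcal/mol to 29.4 kcal/mol. That move has a median of +6.5 kcal/mol in its class (151 steps computed alike) and runs from +5.7 kcal/mol to +7.3 kcal/mol in eight of ten: this step lies inside that span. In eight of ten or more of these steps the class's median, added to the barrier at B3LYP-D3(BJ)/def2-SVP, gave the barrier at ωB97M-V/def2-TZVP to within 0.8 kcal/mol: on a next step of the class computed alike allow for that much. Held against this step: the sum, 29.4 kcal/mol, lies 0.0 kcal/mol from the barrier at ωB97M-V/def2-TZVP, 29.4 kcal/mol: inside the allowance.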